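`O=[C:4]([N:9]=[N+:6]=[N-:5])[C:2]1(c2ccccc2Cl)CC1>>[N:5]#[N:6].O=[C:4]=[N:9][C:2]1(c2ccccc2Cl)CC1`

`COC[C:2]1([C:4](=O)[N:9]=[N+:6]=[N-:5])CC1>>COC[C:2]1([N:9]=[C:4]=O)CC1.[N:6]#[N:5]`

The pair shown is made of two reactions of a single class: from left to right as drawn, a Curtius rearrangement each time.

The single change between the two structures is the group on C2: a 2-chlorophenyl group in the 2-chlorophenyl member, a methoxymethyl group in the methoxymethyl member. On the left-hand side of each reaction stands one molecule, an acyl azide: C2 carries the carbonyl carbon C4, and C4 carries the azide chain of N9, N6 and N5. On the right-hand side stand two molecules, an isocyanate and molecular nitrogen. The isocyanate holds C2, N9, C4 and the carbonyl oxygen, with N9 bound to C2 and C4 bound to N9 and to the oxygen; the nitrogen molecule consists of N5 and N6. The same bonds change in both members. C2-N9 forms. C2-C4 breaks, and N9-N6 breaks. C4-N9 rises to a double bond, and N6-N5 rises to a triple bond. The varied group is bound directly to C2, an atom whose bonds change, on both sides of each reaction. In the 2-chlorophenyl member a carbon of the benzene ring is the atom joined to C2, and the chlorine stands on the ring carbon next to that atom. In the methoxymethyl member a methylene carbon is the atom joined to C2, and the oxygen of the methoxy end is bound to that methylene carbon.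

Either member's reaction energy is a difference between the separate, relaxed molecules of the two sides: right-hand side less left-hand side; reaction energies are ranked with their signs, the more negative being the lower, and not ranked at 1.0 kcal/mol or less apart; the level B3LYP-D3(BJ)/def2-SVP and the gas phase are common to the four reaction energies; the same structures, optimised at B3LYP-D3(BJ)/def2-SVP, are used for both kinds of energy, and the harmonic frequencies come from that level; each free energy is that of ideal gases at 1 atm and 298.15 K; both reactions split one molecule into two; the entropy gained with the new free motion enters only the free energy, with a minus sign. In electronic energy the reaction energy of the 2-chlorophenyl member is -40.4 kcal/mol and that of the methoxymethyl member -41.7 kcal/mol: the methoxymethyl member is lower in reaction energy by 1.3 kcal/mol. Taken in free energy, the reaction energy is -53.4 kcal/mol in the 2-chlorophenyl member's case and -54.0 kcal/mol in the methoxymethyl member's, 0.6 kcal/mol from each other: no lower member is named. The difference, the methoxymethyl member's reaction energy less the 2-chlorophenyl member's, is what a formal exchange would cost or give: the methoxymethyl member's reaction forwards together with the 2-chlorophenyl member's backwards. Between electronic energy and free energy the shifts in reaction energy are -13.0 kcal/mol for the 2-chlorophenyl member, -12.3 kcal/mol for the methoxymethyl member; the difference reads -1.3 kcal/mol in electronic energy and -0.6 kcal/mol in free energy and so changes by 0.7 kcal/mol. From 203 reactions of this class 297 pairs were formed and counted: signs aside, the median is 12.7 kcal/mol for a reaction energy's shift and 0.4 kcal/mol for a difference's change, and 0.8 kcal/mol bounds the change in eight pairs out of ten; a lower member can be named in electronic energy in 148 pairs: in free energy the same member is lower in 126, the other in none, and the call is too close in 22; that count includes this pair. For a pair of the class that was not counted, carry the difference in electronic energy over unchanged; eight times out of ten the difference in free energy lies within 0.8 kcal/mol of that; the lower member stays the lower in 126 of 148 pairs that can be ranked; one reaction energy alone shifts by 12.7 kcal/mol in the median, at least double the 0.4 kcal/mol of a difference; the counts compare one setting with the other and give no verdict on the harmonic treatment. For this pair the rule is off by 0.7 kcal/mol, a miss within the 0.8 kcal/mol that covers eight pairs in ten; the ranking that can be given in electronic energy, with the methoxymethyl member lower, is too close to call in free energy.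

How often such an estimate holds was counted on some computed cases of the class; for further cases it may hold less often.

On the same geometries the more reliable ωB97M-V/def2-TZVP gives electronic reaction energies of -49.4 kcal/mol for the 2-chlorophenyl member and -51.2 kcal/mol for the methoxymethyl member.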